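Each reactant is a five-membered ring bearing a methyl group, a carbonyl oxygen and one aryl group, and the two reactants differ in that aryl group alone. The step is drawn as `C[n:2]1[n:6][c:7](-c2ccc(F)cc2)[o:4][c:3]1=O>>C[N-:2][N+:6]#[C:7]c1ccc(F)cc1.O=[C:3]=[O:4]` for the 4-fluorophenyl member and as `C[n:2]1[n:6][c:7](-c2cccc(C#N)c2)[o:4][c:3]1=O>>C[N-:2][N+:6]#[C:7]c1cccc(C#N)c1.O=[C:3]=[O:4]` for the 3-cyanophenyl member. The methyl group stands on N2, the carbonyl oxygen on C3 and the varied aryl group on C7. As drawn, C7-O4 and N2-C3 break. C3 and O4 leave as carbon dioxide, while N6 keeps both of its neighbours and the chain N2, N6, C7 remains. The varied aryl group therefore sits directly on an atom that gives up a bond in this step. The fluorine and the cyano group stand further off on the aryl ring, para and meta respectively to the carbon bound to C7.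

The forecaster reasoned that C7 would lose electron density as C7-O4 stretched. It reasoned that an aryl group able to push electron density into C7 should ease the cleavage. It thought the fluorine could do this through its lone pairs. It expected the cyano group in the meta position to offer no such donation and to withdraw inductively. The forecaster expected the 4-fluorophenyl member to have the lower barrier, and it also guessed the size of the gap.

Energies are given in electronic energy at ωB97M-V/def2-TZVP//B3LYP-D3(BJ)/def2-SVP in the gas phase, unless something else is named, and a barrier is counted from the minimum at the reactant end of the path. Now the order of the two members. The blind forecast that the 4-fluorophenyl member would have the lower barrier holds: the barrier in electronic energy above the minimum at the reactant end of the path at ωB97M-V/def2-TZVP//B3LYP-D3(BJ)/def2-SVP in the gas phase for the 3-cyanophenyl member, 62.5 kcal/mol, is higher than that for the 4-fluorophenyl member, 60.7 kcal/mol. On the size of the difference, the calculation finds that the barrier in electronic energy above the minimum at the reactant end of the path at ωB97M-V/def2-TZVP//B3LYP-D3(BJ)/def2-SVP in the gas phase of the 3-cyanophenyl member lies 1.8 kcal/mol above that of the 4-fluorophenyl member. The blind forecast of 1.5 kcal/mol for the gap by which the 4-fluorophenyl member would lie below the other, both barriers taken in electronic energy above the minimum at the reactant end of the path at ωB97M-V/def2-TZVP//B3LYP-D3(BJ)/def2-SVP in the gas phase, came out 0.3 kcal/mol too small, which counts as a hit.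

The transition states come next. Bond orders are Wiberg bond orders in the IAO basis and charges are IAO charges, at B3LYP-D3(BJ)/def2-SVP. The bond to ask about is C7-O4, at the atom that bears the varied group, and beside it stands the other breaking bond, N2-C3. At the transition state of the 4-fluorophenyl member, C7-O4 is further along than N2-C3, and C7-O4 is further along than N2-C3 at the transition state of the 3-cyanophenyl member. Set side by side, the two members are about the same in the share of its change in bond order that C7-O4 has made, the share of its change in bond order that N2-C3 has made, the charge on C7, the charge on N2, the charge on C3 and the charge on O4, all at the transition state. As for the position along the path, the transition state is late in both members.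

The end of the step is the remaining question for the pair. In the calculation, the reaction energy in electronic energy between the minima at the two ends of the path at ωB97M-V/def2-TZVP//B3LYP-D3(BJ)/def2-SVP in the gas phase for the 4-fluorophenyl member, 49.1 kcal/mol, and that for the 3-cyanophenyl member, 49.0 kcal/mol, are about the same.

The method behind the geometries comes last. There the 4-fluorophenyl member has a 54.9 kcal/mol barrier in electronic energy above the minimum at the reactant end of the path at B3LYP-D3(BJ)/def2-SVP in the gas phase for the 4-fluorophenyl member. The 3-cyanophenyl member shows a 55.9 kcal/mol barrier in electronic energy above the minimum at the reactant end of the path at B3LYP-D3(BJ)/def2-SVP in the gas phase for the 3-cyanophenyl member.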